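`C/[N:2]=[N+:1](\C)[N-:6]C(=O)C(F)(F)F.C/[CH:7]=[CH:4]/OC(F)(F)F>>C[N:2]1[N:1](C)[N:6](C(=O)C(F)(F)F)[C@H:4](OC(F)(F)F)[C@H:7]1C`

`C/[N:2]=[N+:1](\C)[N-:6]C(=O)C(F)(F)F.C/[CH:7]=[CH:4]/C>>C[N:2]1[N:1](C)[N:6](C(=O)C(F)(F)F)[C@H:4](C)[C@H:7]1C`

The two reactions shown share their class: either one, taken from left to right as drawn, is a 1,3-dipolar cycloaddition of an azimine to an alkene.

The trifluoromethoxy member and the methyl member differ in one group, the one on C4 of the alkene: a trifluoromethoxy group, bound through its oxygen, in the trifluoromethoxy member, and a methyl group in the methyl member. On the left-hand side of each reaction stand two separate molecules. One is the azimine, a chain of three nitrogen atoms, which both members share: N2 carries a methyl group and is doubly bonded to N1, N1 carries a methyl group and a formal positive charge, and N6 carries a formal negative charge and a trifluoroacetyl group. The other is the alkene, whose carbons C7 and C4 are doubly bonded; C7 carries a methyl group and one hydrogen, and C4 carries the varied group and one hydrogen. On the right-hand side stands one molecule, a five-membered ring of N2, N1, N6, C4 and C7 with no formal charges. Two bonds are new there: N2-C7 and N6-C4. N2-N1 drops to a single bond, and C7-C4 drops to a single bond. The varied group sits on C4 on both sides of each reaction, directly on an atom whose bonds change: on the left-hand side C4 is one end of the carbon-carbon double bond, and on the right-hand side it is the ring carbon bonded to N6 and C7.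

The level B3LYP-D3(BJ)/def2-SVP and electronic energy are common to the four reaction energies; the four numbers rest on the structures optimised in the gas phase; reaction energies are ranked with their signs, the more negative being the lower, and not ranked at 1.0 kcal/mol or less apart; one definition serves both members: right-hand side less left-hand side, taken between the separate, relaxed molecules of the two sides.

The reaction energies in the gas phase are -46.0 kcal/mol (the trifluoromethoxy member) and -44.2 kcal/mol (the methyl member): a difference of 1.8 kcal/mol, and the trifluoromethoxy member lies lower.

Taken in a conductor-like polarizable continuum model of toluene, the reaction energy is -42.2 kcal/mol in the trifluoromethoxy member's case and -40.7 kcal/mol in the methyl member's; the two differ by 1.5 kcal/mol, with the trifluoromethoxy member the lower.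

Run the methyl member's reaction forwards and the trifluoromethoxy member's backwards, on paper: the energy of that exchange is the methyl member's reaction energy less the trifluoromethoxy member's.

From the gas phase to the conductor-like model of toluene, +3.8 kcal/mol is the shift of the trifluoromethoxy member's reaction energy and +3.5 kcal/mol that of the methyl member's; that takes the difference from +1.8 kcal/mol to +1.5 kcal/mol: a change of 0.3 kcal/mol.

From 214 reactions of this class 289 pairs were formed and counted: a pair's difference changes by a median of 0.5 kcal/mol, against 3.3 kcal/mol for a reaction energy alone, both as sizes; in eight pairs out of ten the change is 0.9 kcal/mol or less; 224 pairs can be ranked in the gas phase, and in the conductor-like model of toluene the ranking is unchanged in 207, reversed in none and lost, as too close, in 17; that count includes this pair.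

If the pair is a new one of this class, the difference in the conductor-like model of toluene can be put equal to the one in the gas phase, a rule that is off by 0.9 kcal/mol or less eight times out of ten; the ranking is kept in 207 of 224 ranked pairs; single reaction energies are shifted at least twice as much, 3.3 kcal/mol against 0.5 kcal/mol in the median; what is measured is the change of medium, not the error of the continuum model.

For this pair the rule is off by 0.3 kcal/mol, a miss within the 0.9 kcal/mol that covers eight pairs in ten; the ranking is the same both times: the trifluoromethoxy member lies lower in the gas phase and in the conductor-like model of toluene.

How often such an estimate holds was counted on some computed cases of the class; for further cases it may hold less often.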